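I start at the reactant end of the path, where every bond stands as drawn in the reactants. Two partners are here. One is `C[O-:1]`, the methoxide anion, with its formal negative charge on O1. The other is the ring ketone `C[C:2]1=[CH:6]CC[C:7]1=[O:9]`. I walk round its ring. The ring has five atoms. C2 carries a methyl group and is double-bonded to C6. C6 carries one hydrogen. C7 is the carbonyl carbon, double-bonded to O9, and it is joined directly to C2. So the carbon-carbon double bond and the carbonyl group are neighbours, linked through the single bond C2-C7.

Now I read the product as drawn: `C[O:1][C@H:6]1CC[C:7]([O-:9])=[C:2]1C`. O1 is bonded to C6 there. So O1-C6 forms. That is the one new bond. C6-C2 drops to a single bond. C2-C7 rises to a double bond. C7-O9 drops to a single bond. The formal negative charge now stands on O9. Four bonds change, and none of them breaks.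

That settles what must happen. It leaves the questions open. Where on the path does the transition state lie? How high is it? How far has the new bond come at each point I stop at? How many stages does the path have?

I need my terms straight. Unless something else is named, an energy here is an electronic energy at B3LYP-D3(BJ)/ma-def2-SVP (with p functions on hydrogen) in a conductor-like polarizable continuum model of dimethyl sulfoxide, and a barrier is counted from the complex of the two partners; the geometries were optimised in that medium too. The new bond is the one I watch. The bond orders are of Wiberg's kind, in the IAO basis.

I look at the gap between O1 and C6. At 26% of the stretch of the path in which the bonds change the electronic energy at B3LYP-D3(BJ)/ma-def2-SVP (with p functions on hydrogen) in a conductor-like polarizable continuum model of dimethyl sulfoxide is 2.0 kcal/mol above the complex of the two partners, with O1-C6 at 2.60 Å (bond order 0.10).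

Next I look for the top of the pass. Where is it? The transition state comes at 54% of the stretch of the path in which the bonds change. And its height? In the calculation, the climb comes out as a 2.7 kcal/mol barrier in electronic energy above the complex of the two partners at B3LYP-D3(BJ)/ma-def2-SVP (with p functions on hydrogen) in a conductor-like polarizable continuum model of dimethyl sulfoxide. Beside it stands a 2.6 kcal/mol barrier in electronic energy above the complex of the two partners at ωB97M-V/def2-TZVP//B3LYP-D3(BJ)/ma-def2-SVP (with p functions on hydrogen) in a conductor-like polarizable continuum model of dimethyl sulfoxide. What does that position make of the transition state? Judged by how far the bond changes have come, the transition state is early.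

I go on past the top and keep my eye on the new bond. Where does O1-C6 reach the middle of its change? O1-C6 reaches half of its change at 71% of the stretch of the path in which the bonds change.

I stop once more at the gap between O1 and C6, and at the energy there. At 76% of the stretch of the path in which the bonds change the electronic energy at B3LYP-D3(BJ)/ma-def2-SVP (with p functions on hydrogen) in a conductor-like polarizable continuum model of dimethyl sulfoxide is 0.8 kcal/mol above the complex of the two partners, with O1-C6 at 1.88 Å (bond order 0.51).

One question is left, and it concerns the whole stretch I have walked. How many stages are there? The path has a single stage.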